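`O=[N+]([O-])c1ccc([S@:4](=O)[O:7][CH2:2][C:3](Cl)=[CH2:5])cc1`

The ring where the bonds change has five atoms at the transition state, S4, O7, C2, C3 and C5, and the step that runs through it is `O=[N+]([O-])c1ccc([S@:4](=O)[O:7][CH2:2][C:3](Cl)=[CH2:5])cc1>>O=[N+]([O-])c1ccc([S:4](=O)([CH2:5][C:3](Cl)=[CH2:2])=[O:7])cc1`. As drawn, from left to right, this step is a [2,3] rearrangement of an allyl sulfinate to an allyl sulfone.

Read the left side atom by atom. S4 carries an oxo oxygen, an aryl ring with a nitro group opposite the sulfur, and O7. O7 is joined to C2, a methylene carbon. C2 is joined to C3, which bears the chlorine, and C3 is double-bonded to the terminal methylene carbon C5. On the right side S4 is bonded to C5 and to the aryl ring, and holds O7 as a second oxo oxygen. C2 is now the terminal methylene, and the chlorine is still on C3. Bond by bond: C5-S4 forms. C2-O7 breaks. C3-C2 rises to a double bond. C5-C3 drops to a single bond. O7-S4 rises to a double bond. S4 is drawn with a defined configuration on the left, and the right side has none.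

That much comes from the drawing alone. Note to self: one saddle point, several honest numbers for "the barrier". How high is it? Counted from where? What happens to the number when the structures stay put and the level changes? What does a continuum solvent do to it? Where does the step end?

Convention for these notes: unless the sentence names something else, read every energy as electronic energy at ωB97M-V/def2-TZVP on geometries from B3LYP-D3(BJ)/def2-SVP in the gas phase and every barrier as measured from the reactant at its lowest located minimum. In the calculation this saddle point has a 37.2 kcal/mol barrier at ωB97M-V/def2-TZVP//B3LYP-D3(BJ)/def2-SVP in the gas phase, in electronic energy, above the reactant at its lowest located minimum.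

Now the zero. The minimum at the end of the path is a starting point of its own, and from there the same saddle point has a 36.0 kcal/mol barrier at ωB97M-V/def2-TZVP//B3LYP-D3(BJ)/def2-SVP in the gas phase, in electronic energy, above the minimum at the reactant end of the path.

Now the level, with the geometries left alone. Keeping the structures of the saddle point and of the minima on both sides as B3LYP-D3(BJ)/def2-SVP gave them, the barrier in electronic energy above the reactant at its lowest located minimum in the gas phase is 36.3 kcal/mol at B3LYP-D3(BJ)/def2-SVP, 29.6 kcal/mol at B3LYP-D3(BJ)/def2-TZVP, 43.1 kcal/mol at M06-2X/6-311+G(d,p), 37.7 kcal/mol at PBE0-D3(BJ)/def2-SVP and 37.2 kcal/mol at ωB97M-V/def2-TZVP.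

Taken as shifts, one at a time: with B3LYP-D3(BJ)/def2-SVP as the reference, B3LYP-D3(BJ)/def2-TZVP//B3LYP-D3(BJ)/def2-SVP gives a barrier, counted from the reactant at its lowest located minimum, that is 6.7 kcal/mol lower, in electronic energy in the gas phase. Next, with B3LYP-D3(BJ)/def2-SVP as the reference, M06-2X/6-311+G(d,p)//B3LYP-D3(BJ)/def2-SVP gives a barrier, counted from the reactant at its lowest located minimum, that is 6.8 kcal/mol higher, in electronic energy in the gas phase. And then, with B3LYP-D3(BJ)/def2-SVP as the reference, PBE0-D3(BJ)/def2-SVP//B3LYP-D3(BJ)/def2-SVP gives a barrier, counted from the reactant at its lowest located minimum, that is 1.4 kcal/mol higher, in electronic energy in the gas phase.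

Continuum solvent comes in at the end of the list. Going from the gas phase to a conductor-like polarizable continuum model of acetonitrile at B3LYP-D3(BJ)/def2-SVP, in electronic energy, lowers the barrier, counted from the reactant at its lowest located minimum, by 2.6 kcal/mol. With the same solvent under its other model, going from the gas phase to the SMD (solvation model based on density) continuum model of acetonitrile at B3LYP-D3(BJ)/def2-SVP, in electronic energy, lowers the barrier, counted from the reactant at its lowest located minimum, by 2.1 kcal/mol. With the other solvent, going from the gas phase to a conductor-like polarizable continuum model of toluene at B3LYP-D3(BJ)/def2-SVP, in electronic energy, lowers the barrier, counted from the reactant at its lowest located minimum, by 1.4 kcal/mol.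

Where does the step lead? The path shows a reaction energy of 3.3 kcal/mol at B3LYP-D3(BJ)/def2-SVP in the gas phase, in electronic energy, between the minima at the two ends of the path. The path ends with a reaction energy of -10.8 kcal/mol at ωB97M-V/def2-TZVP//B3LYP-D3(BJ)/def2-SVP in the gas phase, in electronic energy, between the minima at the two ends of the path.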